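`C[C:4](=[CH2:3])[CH2:6][O:1][S@:2](=O)c1ccc([N+](=O)[O-])cc1>>C[C:4]([CH2:3][S:2](=O)(c1ccc([N+](=O)[O-])cc1)=[O:1])=[CH2:6]`

`C[C:4](=[CH2:3])[CH2:6][O:1][S@:2](=O)c1ccc(F)cc1>>C[C:4]([CH2:3][S:2](=O)(c1ccc(F)cc1)=[O:1])=[CH2:6]`

Read from left to right, both reactions drawn here are of one class: each is a [2,3] rearrangement of an allyl sulfinate to an allyl sulfone.

The two structures differ at one spot: the 4-nitrophenyl member has a nitro group on its benzene ring where the 4-fluorophenyl member has a fluorine atom. Everything else in the drawings is identical. Each starting molecule is a sulfinate ester. Sulfur S2 carries the benzene ring, one oxygen drawn double, and O1, a single-bonded oxygen that leads on to the allyl part. That allyl part starts at the methylene carbon C6, which is bonded to C4; C4 bears a methyl group and a double bond to the end methylene carbon C3.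

In both reactions the new bond is C3-S2, and the bond that breaks is C6-O1. The reacting atoms O1, S2, C3, C4 and C6 form a ring of five atoms at the transition state. C3-C4 drops to a single bond, C4-C6 rises to a double bond, and O1-S2 rises to a double bond.

The changed group sits further off from all of this. It stands on the ring carbon opposite the one bonded to S2, so it is on no atom that gains or loses a bond and on no neighbour of one.

Each product is an allyl sulfone: S2 holds two double-bonded oxygens, the benzene ring and C3, while C6 has become the end methylene of the new double bond to C4.

The barriers are given in electronic energy, in the gas phase; one set of geometries, from B3LYP-D3(BJ)/def2-SVP, serves both levels; two barriers that lie 1.0 kcal/mol or less apart count as too close to call; the zero of both barriers is the reactant at its lowest located minimum.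

The 4-nitrophenyl member's barrier stands at 36.0 kcal/mol and the 4-fluorophenyl member's at 36.6 kcal/mol at B3LYP-D3(BJ)/def2-SVP: the two lie 0.6 kcal/mol apart, too close to call.

At ωB97M-V/def2-TZVP one finds a barrier of 37.5 kcal/mol for the 4-nitrophenyl member and of 38.8 kcal/mol for the 4-fluorophenyl member; between the two lies a gap of 1.3 kcal/mol, the 4-nitrophenyl member being the lower.

Going from B3LYP-D3(BJ)/def2-SVP to ωB97M-V/def2-TZVP, the barrier of the 4-nitrophenyl member moves by +1.5 kcal/mol, that of the 4-fluorophenyl member by +2.2 kcal/mol; the gap between the two, counted as the 4-fluorophenyl member's barrier less the 4-nitrophenyl member's, changes from +0.6 kcal/mol to +1.3 kcal/mol, by 0.7 kcal/mol.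

Among 69 counted pairs that 54 reactions of the class form, barriers move by 1.2 kcal/mol in the median, gaps by 0.5 kcal/mol, each taken without its sign; in eight of ten pairs the gap moves by 0.9 kcal/mol at most; where the gap is called at B3LYP-D3(BJ)/def2-SVP, in 43 pairs, the order holds at ωB97M-V/def2-TZVP in 36, turns in none and is too close to call in 7; this pair is among those counted.

For a further pair of this class, take the gap at B3LYP-D3(BJ)/def2-SVP as the estimate of the gap at ωB97M-V/def2-TZVP, usually to within 0.9 kcal/mol; a barrier by itself moves by 1.2 kcal/mol in the median, at least twice as far as a gap (0.5 kcal/mol); the 0.9 kcal/mol comes from the spread of the gaps' moves and says nothing of the error of either level.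

Worked on this pair: a move of 0.7 kcal/mol, within the allowance of 0.9 kcal/mol; the order of the two is too close to call at B3LYP-D3(BJ)/def2-SVP and called at ωB97M-V/def2-TZVP, with the 4-nitrophenyl member the lower.

How often such an estimate holds was counted on some computed cases of the class; for further cases it may hold less often.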